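Look at the two molecules before anything else. The first is `C[C:3]#[N+:4][CH2-:7]`. Its reacting chain runs C3, N4, C7: C3 carries a methyl group and is drawn with a triple bond to N4, N4 bears the formal positive charge, and C7 is a methylene end with the formal negative charge. The second is `CCS[CH:2]=[CH2:1]`. Here C1 is the unsubstituted methylene end of the double bond, and C2 carries the sulfur of an ethylthio group.

What has to happen to reach `CCS[C@@H:2]1[CH2:7][N:4]=[C:3](C)[CH2:1]1`? Read it off the labels. C3-C1 forms and C7-C2 forms, so a ring closes, and as drawn it has five members. C1-C2 drops to a single bond. C2, with sulfur still on it, becomes the stereocentre. The methyl-bearing C3 keeps a double bond to N4 in the ring. Notice which ends have met: the carbon with the methyl group joins the bare methylene of the alkene, and the charged methylene C7 joins the carbon next to sulfur.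

That is all the drawings tell you. How high is the saddle point between the two sides? And how does that number depend on the level at which you ask? Before any energy you need the convention: the level is B3LYP-D3(BJ)/def2-SVP in the gas phase and the energies are given in electronic energy, unless something else is named; a barrier is counted from the separated molecules. The saddle point and the minima on both sides were optimised at that level, and every other level is a single point on those structures.

Start with the geometry's own level. For the climb the calculation finds a 2.1 kcal/mol barrier in electronic energy above the separated molecules at B3LYP-D3(BJ)/def2-SVP in the gas phase. Across the whole step it returns a -71.5 kcal/mol reaction energy in electronic energy between the separate, relaxed molecules of the two sides at B3LYP-D3(BJ)/def2-SVP in the gas phase.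

Now go through the other names one by one. What comes next? You get a 1.7 kcal/mol barrier in electronic energy above the separated molecules at M06-2X/6-31G(d)//B3LYP-D3(BJ)/def2-SVP in the gas phase. As for the shift, set against B3LYP-D3(BJ)/def2-SVP, M06-2X/6-31G(d)//B3LYP-D3(BJ)/def2-SVP moves the barrier, counted from the separated molecules, by 0.4 kcal/mol, which counts as about the same, both in electronic energy in the gas phase. The step as a whole comes out with a -82.4 kcal/mol reaction energy in electronic energy between the separate, relaxed molecules of the two sides at M06-2X/6-31G(d)//B3LYP-D3(BJ)/def2-SVP in the gas phase.

The third name on your list yields a 2.2 kcal/mol barrier in electronic energy above the separated molecules at PBE0-D3(BJ)/def2-TZVP//B3LYP-D3(BJ)/def2-SVP in the gas phase. Here, set against B3LYP-D3(BJ)/def2-SVP, PBE0-D3(BJ)/def2-TZVP//B3LYP-D3(BJ)/def2-SVP moves the barrier, counted from the separated molecules, by 0.2 kcal/mol, which counts as about the same, both in electronic energy in the gas phase.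

Two levels remain, and they share a functional name while differing in basis set. Take the one with the geometry's own basis set to begin with. It has a 4.2 kcal/mol barrier in electronic energy above the separated molecules at ωB97X-D/def2-SVP//B3LYP-D3(BJ)/def2-SVP in the gas phase, and set against B3LYP-D3(BJ)/def2-SVP, ωB97X-D/def2-SVP//B3LYP-D3(BJ)/def2-SVP raises the barrier, counted from the separated molecules, by 2.1 kcal/mol, both in electronic energy in the gas phase. And the other? The single point there shows a 4.9 kcal/mol barrier in electronic energy above the separated molecules at ωB97X-D/6-311+G(d,p)//B3LYP-D3(BJ)/def2-SVP in the gas phase. Against the starting level, set against B3LYP-D3(BJ)/def2-SVP, ωB97X-D/6-311+G(d,p)//B3LYP-D3(BJ)/def2-SVP raises the barrier, counted from the separated molecules, by 2.8 kcal/mol, both in electronic energy in the gas phase.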